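`C[C:6](C)=[CH2:7].[H]/N=[C:9](\C)[O:3]O`

Start from the ring of four reacting atoms at the saddle point, C9, C7, C6 and O3, in the step `C[C:6](C)=[CH2:7].[H]/N=[C:9](\C)[O:3]O>>[H]/N=[C:9](\C)[CH2:7][C:6](C)(C)[O:3]O`. In this step a carbon-carbon bond forms, a carbon-oxygen bond forms, a carbon-oxygen bond breaks and a carbon-carbon double bond becomes a single bond; the steps of its class, steps that start from two molecules, taken from a public data set and computed anew, all share this pattern of bonds between the same elements. For the class it counts which bonds change and which of them share an atom, nothing else in the molecules; no member has more than 10 non-hydrogen atoms. One partner is isobutene: C6 and C7 are joined by the double bond, C6 carries two methyl groups, and C7 is a methylene end with two hydrogens. The other partner is built round C9, a carbon with a methyl group, a double bond to a nitrogen that bears one hydrogen, and a single bond to O3. O3 is in turn bonded to a second oxygen, which ends in a hydrogen, and this makes O3 the inner oxygen of a hydroperoxy group. Four bonds change. C9-C7 forms, joining the carbon of the nitrogen double bond to the methylene end of the alkene. O3-C6 forms, placing the inner oxygen on the carbon with the two methyl groups. C9-O3 breaks, which takes the hydroperoxy group off C9. C6-C7 drops to a single bond. Each of the four reacting atoms stands in two of these four bonds. In the product, `[H]/N=[C:9](\C)[CH2:7][C:6](C)(C)[O:3]O`, C9 now bears a methylene group in place of the oxygen, and C6 is a saturated carbon bearing that methylene group, the hydroperoxy group and its two methyl groups. The two barriers are taken from the separated molecules; one level serves throughout, B3LYP-D3(BJ)/def2-SVP, for geometries and harmonic frequencies too; free energies are for ideal gases at 1 atm each, 298.15 K; in this class two molecules meet at the saddle point. To reach a free energy of activation the electronic barrier is corrected for zero-point energy, for thermal enthalpy and, through minus the temperature times its change, for entropy. This step's barrier: 55.7 kcal/mol in electronic energy, 68.6 kcal/mol in free energy; the correction is +12.9 kcal/mol. Two molecules become one unit at the saddle point, so free motion turns into vibration: the entropy term alone comes to +13.4 kcal/mol. +12.6 kcal/mol is the median correction over 170 of the class's steps, and +9.8 kcal/mol to +14.2 kcal/mol holds four in five of them; the step told here lies inside that range. A margin of 2.8 kcal/mol around the electronic barrier plus 12.6 kcal/mol took in at least four in five of these steps: keep it for a further step. On this step the rule predicts 68.3 kcal/mol, the calculation finds 68.6 kcal/mol, 0.3 kcal/mol away, inside the margin.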